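`C1CC1/[C:2](=[CH:1]\COC[CH:5]=[CH2:8])[CH:4]=[CH2:9]`

A: Start with the structure as drawn. C2 carries a cyclopropyl group, and C1 carries a methylene that runs through an ether oxygen and a second methylene to C5. C5 is joined by its double bond to the methylene end C8, and C9 is a methylene end too.

B: Write out the step.

A: `C1CC1/[C:2](=[CH:1]\COC[CH:5]=[CH2:8])[CH:4]=[CH2:9]>>C1CC1[C:2]1=[CH:4][CH2:9][CH2:8][C@H:5]2COC[C@@H:1]21`

B: Which bonds change?

A: C1-C5 forms and C9-C8 forms. C1-C2 drops to a single bond, C4-C9 drops to a single bond, and C5-C8 drops to a single bond, while C2-C4 rises to a double bond.

B: What do we call it?

A: As drawn, from left to right, this step is an intramolecular Diels-Alder reaction.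

B: And what comes out?

A: The product holds a six-membered carbon ring fused to a five-membered ring with the ether oxygen in it. The transition state on this path is trans.

B: How high would one expect the barrier to be from the structures alone?

A: The forecaster reasoned that the terminal alkene has no withdrawing group to lower the barrier. It thought the cyclopropyl group on C2 would do little to speed the step. The trans-fused path was expected to pay an added penalty. The forecaster concluded that the barrier would sit above that of an activated intermolecular case.

B: And the energy released?

A: The forecaster argued that trading pi bonds for new single bonds should release a great deal. It expected the trans-fused bicyclic product to give part of that back.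

B: Now the calculation. On what footing?

A: The setting, unless another is named: electronic energy, ωB97M-V/def2-TZVP//B3LYP-D3(BJ)/def2-SVP, the gas phase, with a barrier measured from the reactant at its lowest located minimum.

B: How high is the climb?

A: The climb to the saddle point comes to a 25.9 kcal/mol barrier at ωB97M-V/def2-TZVP//B3LYP-D3(BJ)/def2-SVP in the gas phase, in electronic energy, above the reactant at its lowest located minimum. The blind forecast of 26.0 kcal/mol for the barrier in electronic energy above the reactant at its lowest located minimum at ωB97M-V/def2-TZVP//B3LYP-D3(BJ)/def2-SVP in the gas phase came out 0.1 kcal/mol too high, which counts as a hit.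

B: What do other levels give on the same geometries?

A: The barrier in electronic energy above the reactant at its lowest located minimum in the gas phase, always with the saddle point and the minima on both sides as optimised at B3LYP-D3(BJ)/def2-SVP, comes to 20.4 kcal/mol at B3LYP-D3(BJ)/def2-SVP, 23.0 kcal/mol at B3LYP-D3(BJ)/def2-TZVP, 25.0 kcal/mol at M06-2X/6-311+G(d,p) and 25.9 kcal/mol at ωB97M-V/def2-TZVP.

B: Counted against the level of the geometries?

A: From B3LYP-D3(BJ)/def2-SVP to B3LYP-D3(BJ)/def2-TZVP//B3LYP-D3(BJ)/def2-SVP the barrier, counted from the reactant at its lowest located minimum, rises by 2.6 kcal/mol; both barriers are in electronic energy in the gas phase. From B3LYP-D3(BJ)/def2-SVP to M06-2X/6-311+G(d,p)//B3LYP-D3(BJ)/def2-SVP the barrier, counted from the reactant at its lowest located minimum, rises by 4.6 kcal/mol; both barriers are in electronic energy in the gas phase.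

B: And with a solvent?

A: At B3LYP-D3(BJ)/def2-SVP, in electronic energy, a conductor-like polarizable continuum model of acetonitrile in place of the gas phase moves the barrier, counted from the reactant at its lowest located minimum, by 0.2 kcal/mol: the two values count as about the same. At B3LYP-D3(BJ)/def2-SVP, in electronic energy, the SMD (solvation model based on density) continuum model of acetonitrile in place of the gas phase moves the barrier, counted from the reactant at its lowest located minimum, by 0.5 kcal/mol: the two values count as about the same.

B: The other solvent?

A: At B3LYP-D3(BJ)/def2-SVP, in electronic energy, a conductor-like polarizable continuum model of toluene in place of the gas phase moves the barrier, counted from the reactant at its lowest located minimum, by 0.1 kcal/mol: the two values count as about the same. At B3LYP-D3(BJ)/def2-SVP, in electronic energy, the SMD (solvation model based on density) continuum model of toluene in place of the gas phase moves the barrier, counted from the reactant at its lowest located minimum, by 0.2 kcal/mol: the two values count as about the same.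

B: Where does the step lead?

A: The step ends at a reaction energy of -41.3 kcal/mol at ωB97M-V/def2-TZVP//B3LYP-D3(BJ)/def2-SVP in the gas phase, in electronic energy, between the minima at the two ends of the path. The calculation adds a reaction energy of -38.0 kcal/mol at B3LYP-D3(BJ)/def2-SVP in the gas phase, in electronic energy, between the minima at the two ends of the path. It also has a reaction energy of -39.2 kcal/mol at ωB97M-V/def2-TZVP//B3LYP-D3(BJ)/def2-SVP in the gas phase, in electronic energy, between the reactant and the product, each at its lowest located minimum. The blind forecast of -32.0 kcal/mol for the reaction energy in electronic energy between the reactant and the product, each at its lowest located minimum at ωB97M-V/def2-TZVP//B3LYP-D3(BJ)/def2-SVP in the gas phase came out 7.2 kcal/mol too high.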